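At the reactant end of the path lie two separate molecules, the nitrone `COC(=O)C[N+:4](=[CH2:5])[O-:9]` and the thiocarbonyl partner `C[CH:1]=[S:7]`. The step as drawn is `COC(=O)C[N+:4](=[CH2:5])[O-:9].C[CH:1]=[S:7]>>COC(=O)C[N:4]1[CH2:5][S:7][C@@H:1](C)[O:9]1`. The step drawn here, read from left to right, is a 1,3-dipolar cycloaddition of a nitrone to a thiocarbonyl group. In the nitrone, N4 is double-bonded to C5 and single-bonded to O9, with the formal positive charge on N4 and the formal negative charge on O9; the third substituent on N4 is a methylene group that bears the ester group. In the partner, C1 is double-bonded to S7 and bears a methyl group and a hydrogen. The nitrone offers a chain of three atoms, C5, N4 and O9, with N4 in the middle; the partner offers a chain of two, S7 and C1. Joining the ends of the two chains closes a five-membered ring of N4, C5, S7, C1 and O9, and the drawn product carries no formal charges. Two bonds form: C5-S7 ties the methylene end of the nitrone to sulfur, and O9-C1 ties the nitrone oxygen to the thiocarbonyl carbon. C5-N4 drops to a single bond, and S7-C1 drops to a single bond. N4-O9 is drawn single on both sides. C1 becomes a stereocentre in the ring, bonded to S7, O9, the methyl group and a hydrogen. The ester group is the same on both sides.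

Unless the sentence names something else, read every energy as electronic energy at B3LYP-D3(BJ)/def2-SVP in the gas phase and every barrier as measured from the complex of the two partners. Throughout, bond orders are Wiberg bond orders in the IAO basis. The atoms to watch along the path are C5, S7, O9 and C1: at 2% of the stretch of the path in which the bonds change, the electronic energy at B3LYP-D3(BJ)/def2-SVP in the gas phase is 0.4 kcal/mol above the complex of the two partners, with C5-S7 at 2.91 Å (bond order 0.10), O9-C1 at 2.40 Å (0.14). How high is the barrier between the two ends of the path? The calculation finds a barrier that comes to 1.6 kcal/mol in electronic energy above the complex of the two partners at B3LYP-D3(BJ)/def2-SVP in the gas phase. Beside it stands a barrier that comes to 3.2 kcal/mol in electronic energy above the complex of the two partners at ωB97M-V/def2-TZVP//B3LYP-D3(BJ)/def2-SVP in the gas phase. Where does the transition state lie? 35% of the stretch of the path in which the bonds change lies before the transition state. How far have the bond changes come there? Judged by how far the bond changes have come at the transition state, 27% on average (under 40% early, over 60% late), the transition state is early; the per cent of the stretch says where it lies on the way, which is another measure. The path has a single stage. What do C5-S7 and O9-C1 look like towards the close of the stretch in which the bonds change, and what is the energy there? Back at the same atoms, at 96% of the stretch of the path in which the bonds change, the electronic energy at B3LYP-D3(BJ)/def2-SVP in the gas phase is 17.0 kcal/mol below the complex of the two partners, with C5-S7 at 2.02 Å (bond order 0.85), O9-C1 at 1.48 Å (0.89). The point at 96% of that stretch is not the path's end: its energy stands 3.6 kcal/mol above the minimum at the product end of the path. The calculation gives a reaction energy of -20.6 kcal/mol in electronic energy between the minima at the two ends of the path at B3LYP-D3(BJ)/def2-SVP in the gas phase.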